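The forecaster saw the drawn structures and the bonds that change, and it saw no number of the calculation: no energy, no length, no bond order. The step as drawn is `Clc1ccccc1-c1cccc[n:1]1.C[C:4](=[O:3])[O:7][OH:5]>>Clc1ccccc1-c1cccc[n+:1]1[O-:5].C[C:4]([OH:3])=[O:7]`. As drawn, from left to right, this step is an oxidation of a pyridine at nitrogen to its N-oxide by a peracid. Partner A is `Clc1ccccc1-c1cccc[n:1]1`, which bears N1, and partner B is `C[C:4](=[O:3])[O:7][OH:5]`, which bears O3, C4, O5, H5 and O7.

What can be read off the drawing? Partner A joins two six-membered rings by a single bond, one ring holding a nitrogen and the other a chlorine. In partner B, O5 carries H5 and is joined to O7, and O7 is joined to C4, which carries a double bond to O3. On the product side, O3 carries the former H5 and O7 is the double-bonded oxygen on C4. Two bonds form, N1-O5 and H5-O3, and two break, O5-H5 and O5-O7.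

What should happen when the two partners meet? The forecaster reasoned that N1 would attack O5 and that O7 would depart as O5-O7 cleaved. It reasoned that H5 would pass to O3 in the same event. The forecaster judged that the ring and the chloroaryl group would make N1 a moderate nucleophile. It expected the aryl group beside N1 to raise the barrier somewhat. From these points it guessed a barrier above the complex of the two partners. The forecaster pictured O5-O7 stretched and still unbroken at the saddle point. It expected the proton transfer to lag, with H5 still largely bound to O5 and H5-O3 short of a covalent bond. The forecaster concluded that the transition state would be central.

How much does it cost to reach the saddle point? What follows is free energy (low modes after Grimme, 1 atm) at ωB97M-V/def2-TZVP on geometries from B3LYP-D3(BJ)/def2-SVP in the gas phase wherever nothing else is named, with each barrier counted from the complex of the two partners. The first charge on the climb is the reshaping of each partner: the electronic distortion energy of partner A at B3LYP-D3(BJ)/def2-SVP in the gas phase, 1.9 kcal/mol, is smaller than that of partner B, 33.3 kcal/mol. Against these costs stands an electronic interaction energy of -24.7 kcal/mol between the two distorted partners at the transition state at B3LYP-D3(BJ)/def2-SVP in the gas phase. The 1.9 kcal/mol of electronic energy to distort partner A, the 33.3 kcal/mol of electronic energy to distort partner B and the electronic interaction energy of -24.7 kcal/mol between them add up to the barrier of 10.5 kcal/mol in electronic energy above the separated molecules at B3LYP-D3(BJ)/def2-SVP in the gas phase. For the step from the complex, the calculation arrives at a 30.4 kcal/mol barrier in free energy (low modes after Grimme, 1 atm) above the complex of the two partners at ωB97M-V/def2-TZVP//B3LYP-D3(BJ)/def2-SVP in the gas phase. The blind forecast of 19.0 kcal/mol for the barrier in free energy (low modes after Grimme, 1 atm) above the complex of the two partners at ωB97M-V/def2-TZVP//B3LYP-D3(BJ)/def2-SVP in the gas phase came out 11.4 kcal/mol too low. The whole step comes with a reaction energy in free energy (low modes after Grimme, 1 atm) between the minima at the two ends of the path at ωB97M-V/def2-TZVP//B3LYP-D3(BJ)/def2-SVP in the gas phase that comes to -22.2 kcal/mol.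

How far has O5-O7 stretched at the saddle point? The path opens with O5-O7 at 1.43 Å at the reactant end of the path and comes to O5-O7 at 1.90 Å at the transition state. The forecast of 1.88 Å for O5-O7 came out 0.02 Å too short, which counts as a hit.

And where is H5 at that point? On the side of its old partner the path opens with O5-H5 at 1.00 Å at the reactant end of the path and comes to O5-H5 at 1.02 Å at the transition state. On the side of its new partner the optimised saddle point has H5-O3 at 1.58 Å. The forecast of 1.45 Å for H5-O3 came out 0.13 Å too short. The path closes with H5-O3 at 1.00 Å at the product end of the path.

The remaining length to ask about belongs to the new bond on nitrogen. The saddle point has N1-O5 at 1.82 Å at the transition state, and the path closes with N1-O5 at 1.29 Å at the product end of the path.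

Where does the charge go on the way up? Charges are IAO charges and bond orders are Wiberg bond orders in the IAO basis, at B3LYP-D3(BJ)/def2-SVP. Partner A has given up 0.45 e of charge at the transition state, and partner B has taken up 0.45 e of charge at the transition state. On the nitrogen, the computed charge goes from -0.24 e on N1 at the reactant end of the path to -0.04 e on N1 at the transition state. On the departing oxygen, it goes from -0.18 e on O7 at the reactant end of the path to -0.40 e on O7 at the transition state.

What motion carries the system across? The saddle point has a single imaginary frequency of 405i cm-1. O5-O7 makes up 48% of the stretching of the four forming and breaking bonds in the imaginary mode, and N1-O5 makes up 45% of the stretching of the four forming and breaking bonds in the imaginary mode.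

How far has each bond come at that point? The computed structure has an N1-O5 bond order of 0.50 at the transition state and an O5-O7 bond order of 0.44. O5-O7 stands at 55% of its change in bond order, and N1-O5 stands at 38% of its change in bond order. H5-O3 stands at 24% of its change in bond order, and O5-H5 stands at 5% of its change in bond order. Along the path the bonds change in one stage. Along the path O5-H5 lags behind O5-O7, and along the path H5-O3 and O5-H5 change together. The four forming and breaking bonds have made 30% of their change in bond order on average at the transition state. The blind forecast that the transition state would be central does not hold: the saddle point is early.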